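`C/[CH:2]=[CH:3]/[CH-:9][N+:7]#[C:5]c1ccc(Br)cc1>>C[C@@H:2]1[CH:3]=[CH:9][N:7]=[C:5]1c1ccc(Br)cc1`

`C/[CH:2]=[CH:3]/[CH-:9][N+:7]#[C:5]c1ccc([N+](=O)[O-])cc1>>C[C@@H:2]1[CH:3]=[CH:9][N:7]=[C:5]1c1ccc([N+](=O)[O-])cc1`

Read from left to right, both reactions drawn here are of one class: each is a 1,5-electrocyclisation of a C-vinyl nitrile ylide.

One atom or group separates the two starting materials: the 4-bromophenyl member carries a bromine at the para position of its benzene ring, and the 4-nitrophenyl member carries a nitro group there. That benzene ring is the group on C5, and C5 is an atom that gains a bond in the reaction. The bromine or the nitro group stands further off, para to the link with C5, and touches no reacting atom.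

Everything else is drawn alike in both members. Each starting material is an open chain. A methyl group sits on C2, and C2 is double-bonded to C3. Next along the chain comes C9, with a formal negative charge, and then N7, with a formal positive charge and a triple bond to C5.

In both reactions the new bond C5-C2 forms and closes the chain into a ring. C3-C2 drops to a single bond, and C9-C3 rises to a double bond. N7 and C5, triple-bonded in the starting material, are double-bonded in the product. No bond breaks outright, and the formal charges on C9 and N7 are gone from the drawing of the product.

Each product is a ring of five atoms, four carbons and one nitrogen. In it, C2 is a saturated carbon bearing the methyl group and one hydrogen, drawn with one configuration, and C5 keeps its substituted benzene ring.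

The barriers are given at B3LYP-D3(BJ)/def2-SVP, in the gas phase, all of them; gaps of 1.0 kcal/mol or less are left uncalled; either member's barrier starts from the reactant at its lowest located minimum; one set of geometries, from B3LYP-D3(BJ)/def2-SVP, serves both kinds of energy, and the harmonic frequencies come from there too; a free energy here means 298.15 K and an ideal gas at 1 atm for every molecule.

In electronic energy, the 4-bromophenyl member has a barrier of 12.0 kcal/mol and the 4-nitrophenyl member one of 12.5 kcal/mol; the gap, 0.5 kcal/mol, is too close to call.

In free energy one finds a barrier of 13.2 kcal/mol for the 4-bromophenyl member and of 14.4 kcal/mol for the 4-nitrophenyl member; the 4-bromophenyl member's is the lower by 1.2 kcal/mol.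

The change from electronic energy to free energy moves the 4-bromophenyl member's barrier by +1.2 kcal/mol and the 4-nitrophenyl member's by +1.9 kcal/mol; the 4-nitrophenyl member's barrier less the 4-bromophenyl member's makes a gap of +0.5 kcal/mol before the change and of +1.2 kcal/mol after, a move of 0.7 kcal/mol.

With 121 pairs of 108 reactions of this class counted, barriers move by 0.8 kcal/mol in the median, gaps by 0.4 kcal/mol, each taken without its sign; in eight of ten pairs the gap moves by 1.1 kcal/mol at most; where the gap is called in electronic energy, in 58 pairs, the order holds in free energy in 43, turns in 1 and is too close to call in 14; this pair is one of those counted.

For a further pair of this class, what the gap is in electronic energy serves as the estimate in free energy, and eight of ten stay within 1.1 kcal/mol of that; the barriers themselves move at least twice as far: 0.8 kcal/mol in the median against 0.4 kcal/mol; how true the harmonic treatment is lies outside these numbers.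

The gap of this pair moves by 0.7 kcal/mol, which lies within the 1.1 kcal/mol that covers eight cases of ten; in electronic energy the two are too close to call; in free energy the 4-bromophenyl member has the lower barrier.

How often such an estimate holds was counted on some computed cases of the class; for further cases it may hold less often.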